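Bonds to make and break in `C[O:9][C:1][CH2:6]c1cccc(F)c1>>C[O:9]/[CH:1]=[CH:6]/c1cccc(F)c1`: H6-C1 forms and H6-C6 breaks. As drawn, from left to right, this step is a 1,2-shift of hydrogen in a singlet carbene. Notes for later, left side first, `C[O:9][C:1][CH2:6]c1cccc(F)c1`: the carbene carbon is C1, and as drawn it has two neighbours, O9 and C6, with no hydrogen on it. O9 belongs to a methoxy group and links its methyl carbon to C1. C6 is a methylene carbon: it holds H6, a second hydrogen, and an aryl ring, and that ring bears one fluorine meta to the point of attachment. C1 and C6 are directly bonded on the left, so H6 passes between neighbouring atoms. Right side, `C[O:9]/[CH:1]=[CH:6]/c1cccc(F)c1`: this is an enol ether, an isomer of the carbene with no formal charges on either side. C6-C1 rises to a double bond. C1 has three neighbours here, namely O9, C6 and the former H6. C6 also has three: C1, the aryl ring and the second hydrogen. As drawn, O9 and the aryl ring stand trans across the new double bond. Electronic energies in the gas phase are used throughout; reaction energies are differences between the reactant and the product, each at its lowest located minimum; both levels are run on one set of geometries, from B3LYP-D3(BJ)/def2-SVP. This step's reaction energy reads -53.1 kcal/mol at M06-2X/def2-TZVP and -50.0 kcal/mol at ωB97M-V/def2-TZVP, a shift of +3.1 kcal/mol. Within the class, over 117 counted steps, the shift has its median at +2.5 kcal/mol; +1.8 kcal/mol to +3.1 kcal/mol holds eight of ten; among those counted, this step lies at the upper end of that span. As to a further step of the class, add 2.5 kcal/mol to the value at M06-2X/def2-TZVP, and the result estimates its reaction energy at ωB97M-V/def2-TZVP, usually to within 0.7 kcal/mol, as far as that span reaches from the median; the margin is on the shift between the two levels alone, not on how accurate either level is. Applied to this step, the rule turns -53.1 kcal/mol into -50.6 kcal/mol (plus 2.5 kcal/mol); at ωB97M-V/def2-TZVP the calculation gives -50.0 kcal/mol, a gap of 0.6 kcal/mol, inside the margin.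

How often such an estimate holds was counted on some computed cases of the class; for further cases it may hold less often.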